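`C=C[C:4]#[N+:5][O-:1].CC(C)(C)[C:2]#[CH:7]>>C=C[c:4]1[n:5][o:1][cH:7][c:2]1C(C)(C)C`

`C=C[C:4]#[N+:5][O-:1].CO[C:2]#[CH:7]>>C=C[c:4]1[n:5][o:1][cH:7][c:2]1OC`

Read from left to right, both reactions drawn here are of one class: each is a 1,3-dipolar cycloaddition of a nitrile oxide to an alkyne.

The single change between the two structures is the group on C2: the tert-butyl member carries a tert-butyl group there, joined through its central carbon, and the methoxy member carries a methoxy group, joined through oxygen. The rest of the drawing is the same in both. The nitrile oxide of both members has a vinyl group on C4, a triple bond between C4 and N5, and a bond from N5 to O1, with a formal positive charge on N5 and a formal negative charge on O1. The alkyne partner is terminal, with C2 triple-bonded to C7 and one hydrogen on C7. In both members two bonds form: C4-C2 and O1-C7. No bond breaks as drawn; the atoms of C4-N5 and of C2-C7 stay bonded to each other in the ring of the product. C2 is an atom that takes a new bond, and the varied group stands directly on it. Each product is an isoxazole, a ring of five atoms in the sequence O1, N5, C4, C2, C7, with the vinyl group on C4, the hydrogen on C7 and the tert-butyl or methoxy group on C2.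

A gap is called only where it is larger than 1.0 kcal/mol; no structure is optimised anew for the other kind of energy: geometries and harmonic frequencies are those of B3LYP-D3(BJ)/def2-SVP; either member's barrier starts from the separated molecules; all barriers here come from one level, B3LYP-D3(BJ)/def2-SVP, in the gas phase; a free energy here means 298.15 K and an ideal gas at 1 atm for every molecule; at the saddle point the two molecules move as one: of two molecules' translation and rotation only one molecule's is left, and the free energy counts that loss where the electronic energy does not. For the tert-butyl member the barrier in electronic energy is 15.1 kcal/mol, for the methoxy member it is 11.3 kcal/mol; the methoxy member's is the lower by 3.8 kcal/mol. The tert-butyl member comes to a barrier of 27.5 kcal/mol in free energy, the methoxy member to one of 23.8 kcal/mol; the gap is 3.7 kcal/mol, and the lower barrier is the methoxy member's. The tert-butyl member's barrier moves by +12.4 kcal/mol from electronic energy to free energy, the methoxy member's by +12.5 kcal/mol; the methoxy member's barrier less the tert-butyl member's makes a gap of -3.8 kcal/mol before the change and of -3.7 kcal/mol after, a move of 0.1 kcal/mol. With 182 pairs of 139 reactions of this class counted, the median size of a barrier's move is 12.2 kcal/mol, that of a gap's move 0.6 kcal/mol; 1.2 kcal/mol or less is the move of eight gaps in ten; of the 99 pairs whose gap is called in electronic energy, the order in free energy is the same in 81, the reverse in 1 and too close to call in 17; this pair is one of those counted. If a further pair of this class is in question, the gap in free energy is usually found within 1.2 kcal/mol of the gap in electronic energy; a barrier by itself moves by 12.2 kcal/mol in the median, at least twice as far as a gap (0.6 kcal/mol); how true the harmonic treatment is lies outside these numbers. Worked on this pair: a move of 0.1 kcal/mol, within the allowance of 1.2 kcal/mol; the order of the two holds, with the methoxy member the lower in electronic energy as in free energy.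

How often such an estimate holds was counted on some computed cases of the class; for further cases it may hold less often.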